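The bonds to be made in `[CH2:8]=[N+:7]=[N-:5].N#CC[C:4]#[CH:6]>>N#CC[C:4]1=[CH:6][CH2:8][N:7]=[N:5]1` are C8-C6 and N5-C4. As drawn, from left to right, this step is a 1,3-dipolar cycloaddition of a diazo compound to an alkyne. On the left stand diazomethane, `[CH2:8]=[N+:7]=[N-:5]`, and a terminal alkyne with a cyanomethyl group, `[CH:6]#[C:4]CC#N`; on the right stands one ring compound, `N#CC[C:4]1=[CH:6][CH2:8][N:7]=[N:5]1`. In diazomethane the methylene carbon C8 is doubly bonded to N7, which carries the formal positive charge, and N7 to the end nitrogen N5, which carries the formal negative charge. In the alkyne C6 bears one hydrogen and C4 bears the cyanomethyl group. No bond is drawn as gone: C8-N7 drops to a single bond, and C6-C4, triple in the alkyne, is a double bond in the product. The product ring has five atoms, and both formal charges are absent from it. All energies are electronic energies in the gas phase; each reaction energy is taken between the separate, relaxed molecules of the two sides; the geometries come from B3LYP-D3(BJ)/def2-SVP and stay the same at both levels. This step's reaction energy is -56.6 kcal/mol at M06-2X/def2-TZVP and -60.9 kcal/mol at ωB97M-V/def2-TZVP, a shift of -4.3 kcal/mol. Among the 479 steps counted for this class, the shift has its median at -5.3 kcal/mol; -6.2 kcal/mol to -4.4 kcal/mol holds eight of ten; this step is among those counted and lies over that span. Given a further step of the class, the estimate of the reaction energy at ωB97M-V/def2-TZVP is the value at M06-2X/def2-TZVP less 5.3 kcal/mol, usually to within 0.9 kcal/mol (how far the span above reaches from its median); such a margin covers the move from one level to the other and says nothing of the error left at the second. Applied to this step, the rule turns -56.6 kcal/mol into -61.9 kcal/mol (less 5.3 kcal/mol); at ωB97M-V/def2-TZVP the calculation gives -60.9 kcal/mol, a gap of 1.0 kcal/mol, outside the margin.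

How often such an estimate holds was counted on some computed cases of the class; for further cases it may hold less often.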